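A: The forecaster thought at once of hydrogen loss between two distant carbons when it saw `c1[c:1]([CH3:8])[cH:9][nH:2][cH:5]1` and the products `c1[c:1]([CH2+:8])[cH:9][nH:2][c-:5]1` and `[H][H]`.

B: What do the drawn structures say by themselves?

A: C8-H8 breaks at the methyl carbon. C5-H5 breaks at the ring carbon beside N2. H8-H5 forms. The reacting atoms make a ring of six at the transition state. In the product C8 is drawn with a positive formal charge and C5 with a negative one.

B: And how did the reasoning run toward a barrier?

A: The forecaster reasoned that both charges would arise with no good means of cancelling each other through the ring. It reasoned that the product should therefore lie very high in energy. The forecaster argued that nothing in the reactant would push the step forward. From this it expected a very high barrier.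

B: And the look of the saddle point?

A: The forecaster reasoned that a product so high in energy should pull the transition state toward itself, so it expected a late one. Both bonds from carbon to hydrogen were expected to be strongly stretched. The forecaster pictured H8 as the hydride-like partner. It reasoned that the ring would partly compensate the cation at C8, while it thought the carbanion at C5 would get no such help. So C8-H8 should be stretched less than C5-H5.

B: Then the geometry. Where do the two hydrogens sit in the reactant?

A: The calculation gives C8-H8 measuring 1.09 Å in the reactant as the data set optimised it and C5-H5 measuring 1.08 Å.

B: And at the saddle point?

A: There the calculation gives 1.03 Å for H8-H5 and 1.48 Å for C8-H8 and 1.69 Å for C5-H5 at the transition state, with a single imaginary frequency of 1910i cm-1. For the two breaking bonds, C5-H5 at the transition state, 1.69 Å, is longer than C8-H8, 1.48 Å.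

B: Lengths are one gauge. What of bond orders?

A: A word on terms: by bond order is meant the Wiberg bond order in the IAO basis, by charge the IAO charge, at B3LYP-D3(BJ)/def2-SVP on the data set's geometries. On how far each bond has come: C8-H8 has made 51% of its change in bond order at the transition state, and C5-H5 has made 70% of its change in bond order. For the new bond, H8-H5 has made 45% of its change in bond order. Over the set, the three forming and breaking bonds have made 55% of their change in bond order on average.

B: Do the charges show the polarity that is drawn in the product?

A: At the ring carbon the calculation gives a charge of -0.10 e on C5 in the reactant as the data set optimised it and a charge of -0.32 e on C5 at the transition state. At the methyl carbon it gives a charge of -0.39 e on C8 in the reactant as the data set optimised it and a charge of -0.24 e on C8 at the transition state.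

B: Now the energies. Under which convention?

A: For what comes next, the level is ωB97X-D3/def2-TZVP in the gas phase and the energies are given in electronic energy, unless something else is named; a barrier is counted from the reactant as the data set optimised it. The energies at ωB97X-D3/def2-TZVP are those of the data set of Grambow, Pattanaik and Green; the set checked that the motion of the imaginary mode fits the bonds that change and reports no path followed down from the saddle point; bond orders, charges and any energy named at B3LYP-D3(BJ)/def2-SVP are ours, on the data set's geometries.

B: How high is the climb?

A: The calculation gives a 158.7 kcal/mol barrier in electronic energy at ωB97X-D3/def2-TZVP in the gas phase (above the reactant as the data set optimised it).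

B: And the two sides against each other?

A: The calculation gives a reaction energy of 106.5 kcal/mol in electronic energy at ωB97X-D3/def2-TZVP in the gas phase (between the two sides as the data set optimised them). For the way back it gives a reverse barrier of 52.2 kcal/mol in electronic energy at ωB97X-D3/def2-TZVP in the gas phase (above the products as the data set optimised them together, as one complex).

B: Then guess by guess. The barrier?

A: On the height, the blind forecast of 108.0 kcal/mol for the barrier in electronic energy at ωB97X-D3/def2-TZVP in the gas phase (above the reactant as the data set optimised it) came out 50.7 kcal/mol too low.

B: The character of the saddle point?

A: On its position, the blind forecast that the transition state would be late does not hold: the saddle point is central.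

B: The methyl bond?

A: On that length, the blind forecast of 1.45 Å for C8-H8 at the transition state came out 0.03 Å too short, which counts as a hit.

B: And the ring bond?

A: On that length, the forecast of 1.60 Å for C5-H5 came out 0.09 Å too short, which counts as a hit.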